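Look at the two reactions on the board. Here is the cyanomethyl member as drawn: `N#CC[C:6]1=[CH:2][CH:7]=[CH:3][CH2:1][S:9]1>>N#CC[C:6](/[CH:2]=[CH:7]\[CH:3]=[CH2:1])=[S:9]`. And here is the methoxycarbonyl member: `COC(=O)[C:6]1=[CH:2][CH:7]=[CH:3][CH2:1][S:9]1>>COC(=O)[C:6](/[CH:2]=[CH:7]\[CH:3]=[CH2:1])=[S:9]`.

What can you read off before any calculation? Each reactant is a six-membered ring with one sulfur atom in it, and the two rings carry their double bonds in the same places. Which bond goes? S9-C1 breaks, and the ring opens to a chain with C1 as its methylene end. Around the ring, S9-C6 rises to a double bond, C1-C3 rises to a double bond and C7-C2 rises to a double bond, while C3-C7 drops to a single bond and C2-C6 drops to a single bond.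

Now, what has been changed? One group, on C6: cyanomethyl in one member, methoxycarbonyl in the other. Everything else is identical. Is C6 a reacting atom? No bond at C6 forms or breaks, yet C6 is bonded directly to S9, one end of the breaking bond. The varied group sits right next to that bond.

That leaves you three questions. What does the swap do to the barrier? How long is S9-C1 at each transition state? Where does each step end?

Begin with the energies. What follows is electronic energy at ωB97M-V/def2-TZVP on geometries from B3LYP-D3(BJ)/def2-SVP in the gas phase, with each barrier counted from the reactant at its lowest located minimum, wherever nothing else is named. For the ring opening, going from the methoxycarbonyl member to the cyanomethyl member lowers the barrier in electronic energy above the reactant at its lowest located minimum at ωB97M-V/def2-TZVP//B3LYP-D3(BJ)/def2-SVP in the gas phase by 1.9 kcal/mol, from 35.8 kcal/mol to 33.9 kcal/mol.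

Now turn to the transition state of each member. The bond to examine is the one that breaks. How stretched is S9-C1 there? Set the members side by side: S9-C1 at the transition state of the methoxycarbonyl member, 2.64 Å, and that bond at the transition state of the cyanomethyl member, 2.61 Å, are about the same.

Where do these saddle points lie? A note for reading them: bond orders are Wiberg bond orders in the IAO basis, at B3LYP-D3(BJ)/def2-SVP. Along the path, the transition state is late in both members.

Now the end of the step. The open chains are `[CH2:1]=[CH:3]/[CH:7]=[CH:2]\[C:6](=[S:9])CC#N` for the cyanomethyl member and `[CH2:1]=[CH:3]/[CH:7]=[CH:2]\[C:6](=[S:9])C(=O)OC` for the methoxycarbonyl member, each with S9 doubly bonded to C6. Compare them with their rings: the reaction energy in electronic energy between the reactant and the product, each at its lowest located minimum at ωB97M-V/def2-TZVP//B3LYP-D3(BJ)/def2-SVP in the gas phase for the cyanomethyl member, 22.8 kcal/mol, is lower than that for the methoxycarbonyl member, 25.3 kcal/mol.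

Now set a second pair of barriers beside the first: the barrier in electronic energy above the reactant at its lowest located minimum at B3LYP-D3(BJ)/def2-SVP in the gas phase for the methoxycarbonyl member, 28.5 kcal/mol, is higher than that for the cyanomethyl member, 26.0 kcal/mol.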